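What happens, bond by bond, when the amine borane hands two hydrogens to the carbonyl group?

Begin with the bonds to be made and broken in the reaction as drawn, `[BH3-:8][NH3+:4].CCCC[C:9](C)=[O:7]>>[BH2:8][NH2:4].CCCC[C@@H:9](C)[OH:7]`: H4-O7 and H8-C9 form, H4-N4 and B8-H8 break.

The step drawn here, read from left to right, is a transfer of two hydrogens from an amine borane to a carbonyl group.

Take the left side slowly. In the amine borane, N4 and B8 are bonded to each other. N4 bears three hydrogens and a formal positive charge, and B8 bears three hydrogens and a formal negative charge. One hydrogen from each end travels: H4 sits on N4, H8 sits on B8. In the other molecule, C9 is doubly bonded to O7 and carries a methyl group and a butyl chain.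

Now the right side. O7 holds the former H4, C9 holds the former H8, and C9-O7 drops to a single bond. C9 has four different groups on it: O7, the former H8, the methyl group and the butyl chain. B8 and N4 stay bonded, each with two hydrogens left, and neither carries a formal charge as drawn. So H4 goes from nitrogen to oxygen and H8 from boron to carbon.

Two things are open, and the drawings alone leave them open. Where along the path does the transition state lie? And do the bonds around a travelling hydrogen change together or one after the other?

Before we follow the path, two conventions. Barriers are counted from the complex of the two partners; unless something else is named they are given in electronic energy, in the gas phase, at B3LYP-D3(BJ)/def2-SVP. The bond orders are of Wiberg's kind, in the IAO basis and the charges are IAO charges.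

Take the first question. The place to find is the saddle point of the path. The transition state comes at 38% of the stretch of the path in which the bonds change. Judged by how far the bond changes have come, the transition state is early.

Now look at the two travelling hydrogens, each with a bond it is giving up and a bond it is taking on: at 38% of the stretch of the path in which the bonds change the electronic energy at B3LYP-D3(BJ)/def2-SVP in the gas phase is 13.7 kcal/mol above the complex of the two partners, with H4-O7 at 1.30 Å (bond order 0.34), H8-C9 at 1.41 Å (0.40), H4-N4 at 1.18 Å (0.55), B8-H8 at 1.36 Å (0.53).

For the height of the step, the calculation gives a barrier in electronic energy above the complex of the two partners at B3LYP-D3(BJ)/def2-SVP in the gas phase that comes to 13.7 kcal/mol. Beside it stands a barrier in electronic energy above the complex of the two partners at ωB97M-V/def2-TZVP//B3LYP-D3(BJ)/def2-SVP in the gas phase that comes to 17.5 kcal/mol.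

Now the second question, taken one hydrogen at a time. H4 has H4-N4 to break and H4-O7 to form. Do those two change in turn? Along the path H4-O7 and H4-N4 change together. Set on the same stretch of the path, H4-O7 is half changed at 42% of the stretch of the path in which the bonds change, and H4-N4 is half changed at 43% of that stretch.

Turn to H8, which has B8-H8 to break and H8-C9 to form. For those two, B8-H8 is half changed at 40% of that stretch, and H8-C9 is half changed at 41% of that stretch.

Now read the same four bonds again: at 100% of the stretch of the path in which the bonds change the electronic energy at B3LYP-D3(BJ)/def2-SVP in the gas phase is 6.3 kcal/mol below the complex of the two partners, with H4-O7 at 0.97 Å (bond order 0.81), H8-C9 at 1.11 Å (0.87), H4-N4 at 1.97 Å (0.07), B8-H8 at 1.92 Å (0.07).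

The point at 100% of that stretch is not the path's end: its energy stands 4.1 kcal/mol above the minimum at the product end of the path. The calculation assigns the step a reaction energy of -10.4 kcal/mol in electronic energy between the minima at the two ends of the path at B3LYP-D3(BJ)/def2-SVP in the gas phase.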